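`COC(=O)[C:6]#[N+:7][N-:8]C.C/[CH:2]=[CH:4]\OC(F)(F)F`

Let us begin with the bonds, as you always should. Two bonds have to be made, C6-C4 and N8-C2, and no bond breaks. Write the reaction down: `COC(=O)[C:6]#[N+:7][N-:8]C.C/[CH:2]=[CH:4]\OC(F)(F)F>>COC(=O)[C:6]1=[N:7][N:8](C)[C@H:2](C)[C@@H:4]1OC(F)(F)F`.

The step drawn here, read from left to right, is a 1,3-dipolar cycloaddition of a nitrile imine to an alkene.

Take the left-hand partner. You have a chain of three atoms, C6, N7 and N8. C6 carries the ester group and is drawn triply bonded to N7. N7 bears a positive formal charge, while N8 bears a negative one and a methyl group. The other partner is `C/[CH:2]=[CH:4]\OC(F)(F)F`. There C2 carries a methyl group, C4 carries an oxygen with a trifluoromethyl group on it, and the two carbons are joined by a double bond, with the methyl group and that oxygen drawn cis.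

Now read the right-hand side. C6, N7, N8, C2 and C4 make a ring of five atoms. The two formal charges are gone. C4-C2 drops to a single bond. C6-N7 is drawn double on this side, and C6 still carries the ester group, now as a ring member next to C4. N8 keeps its methyl group and is bonded to N7 and C2. C2 and C4 are both stereocentres as drawn, each with its substituent and one hydrogen.

What is open for you is where the transition state lies on this path, how high it stands, and how far the two forming bonds have come there.

One convention comes in now: unless something else is named, an energy here is an electronic energy at B3LYP-D3(BJ)/def2-SVP in the gas phase and a barrier is counted from the complex of the two partners. Likewise, by bond order is meant the Wiberg bond order in the IAO basis, by charge the IAO charge. The path has a single stage.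

Put your eye on the pairs C6, C4 and N8, C2: the point at 3% of the stretch of the path in which the bonds change has an electronic energy at B3LYP-D3(BJ)/def2-SVP in the gas phase of 8.8 kcal/mol above the complex of the two partners, with 2.59 Å for C6-C4 (bond order 0.06), 2.73 Å for N8-C2 (0.05).

Where does the transition state lie? The transition state is reached at 29% of the stretch of the path in which the bonds change.

How high is it? You are looking at a barrier of 12.2 kcal/mol at B3LYP-D3(BJ)/def2-SVP in the gas phase, in electronic energy, above the complex of the two partners, and beside it stands a barrier of 15.0 kcal/mol at ωB97M-V/def2-TZVP//B3LYP-D3(BJ)/def2-SVP in the gas phase, in electronic energy, above the complex of the two partners.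

How far have the two forming bonds come at that saddle point? At the transition state the two forming bonds stand, on average, at 22% of their change in bond order; under 40% counts as early and over 60% as late, so it is early; the per cent of the stretch measures something else, the place on the way.

Return to the pairs C6, C4 and N8, C2 at the transition state: the point at 29% of the stretch of the path in which the bonds change has an electronic energy at B3LYP-D3(BJ)/def2-SVP in the gas phase of 12.2 kcal/mol above the complex of the two partners, with 2.25 Å for C6-C4 (bond order 0.25), 2.52 Å for N8-C2 (0.18).

From the point at 29% of that stretch the energy has 71.0 kcal/mol yet to fall to the minimum at the product end of the path.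

The calculation gives a -58.8 kcal/mol reaction energy at B3LYP-D3(BJ)/def2-SVP in the gas phase, in electronic energy, between the minima at the two ends of the path.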